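The bonds to be made and broken are read from `C[Si](C)(C)C[C@@H:5]1[CH:3]=[CH:6][CH2:1][O:8][S@@:4]1=O>>C[Si](C)(C)C/[CH:5]=[CH:3]\[CH:6]=[CH2:1].O=[S:4]=[O:8]`. The step drawn here, read from left to right, is a retro-hetero-Diels-Alder loss of sulfur dioxide from a sultine to a diene. C5-S4 breaks and C1-O8 breaks. The reactant is a six-membered ring running through C5, C3, C6, C1, O8 and S4, with a double bond between C3 and C6. C5 is a stereocentre: it bears one hydrogen and the trimethylsilylmethyl group, and it is bonded to S4 and C3 within the ring. C1 is a methylene carbon lying between C6 and O8. S4 is a stereocentre as well, carrying a doubly bonded oxygen beside its ring bonds to C5 and O8. On the product side, C5-C3 rises to a double bond, C6-C1 rises to a double bond, and C3-C6 drops to a single bond. The new double bond at C5 is drawn cis, and C1 is now a methylene end. O8-S4 rises to a double bond, and S4 now bears two doubly bonded oxygens in a separate molecule. In this class one molecule passes through the saddle point; level, geometries and harmonic frequencies: B3LYP-D3(BJ)/def2-SVP, gas phase; both barriers count from the reactant at its lowest located minimum. The path computed for this step runs through the exo saddle point. No vibration is ever at rest; what all of them keep at absolute zero is the zero-point energy, and its change enters the barrier. This step has an electronic barrier of 22.5 kcal/mol; with zero-point energy it stands at 20.7 kcal/mol: a correction of -1.8 kcal/mol. 324 steps of the class are counted: their median correction is -1.7 kcal/mol, and four of five run from -1.9 kcal/mol to -1.5 kcal/mol; this step's correction lies inside that range. On a further step of the class take 1.7 kcal/mol off the electronic barrier and keep a margin of 0.2 kcal/mol: that held in at least four of five counted steps. The rule's answer for this step is 20.8 kcal/mol, the calculated barrier 20.7 kcal/mol; they part by 0.1 kcal/mol: inside the margin.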